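On seeing `[O:10]=[CH:4][C@@]12[C@H]3[C@H](C[C@@]4(CO)[C@]1(C(O)=O)C(C(C)C)=C[C@H]4C2)[C@H](C)CC3.C1[C@@H]([C:6]([OH:9])=O)[N:3]([C:5]2=[CH:2]CCCC2)CC1>>[C:6]([O-:9])(=O)[C@@H]1CCC/[N+:3]1=[C:5]1\CCCC[C@@H:2]1[C@H:4]([C@@]12C[C@H]3[C@@](C[C@H]4[C@H]1CC[C@H]4C)([C@]2(C(O)=O)C(=C3)C(C)C)CO)[OH:10]`, the forecaster reasoned that C2 would attack C4 in one concerted step and that the acid would pass H9 from O9 to O10 in that same step. The change drawn is an addition of a proline enamine to an aldehyde.

What do the drawn structures settle? In the reactants C5 and C2 share the double bond of the enamine, N3 stands on C5, O10 is the aldehyde oxygen on C4, and H9 sits on O9. In the product C4-C2 is a new bond, C5-C2 and C4-O10 have dropped from double to single bonds, the former H9 sits on O10, N3 is positively charged and joined to C5 by a double bond, and O9 is negatively charged.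

What do they leave open? The forecaster argued that separating charge in the gas phase would be costly unless the proton moved along with the forming carbon-carbon bond. The aldehyde would otherwise become a bare alkoxide, which the forecaster judged very unfavourable. The proton should therefore sit between O9 and O10, nearer O9, with the H9-O9 bond clearly stretched. The forecaster also expected a fairly short C4-C2 bond for a transition state. It reasoned that the charged product would gain little stabilisation in the gas phase and that the step would lie late.

How high would the barrier be? The forecaster reasoned that the fully substituted ring carbon beside the aldehyde would impede the cyclohexene ring and raise the barrier. It expected the contact of the acid with the carbonyl oxygen and the dispersion between the two large molecules to offset that penalty roughly.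

Which energy is meant has to be known before any height can be read. Counting starts at the isolated molecules, in gas-phase electronic energy. The neural network potential OrbMol v2 produced the energies and structures.

What separates the two sides? The step has a -4.4 kcal/mol reaction energy, between the separated, relaxed molecules of both sides. And what stands between them? The calculation arrives at a 17.9 kcal/mol barrier. The blind guess of 6.0 kcal/mol for the barrier was 11.9 kcal/mol too low. The path started from one initial conformer.

Next, how close do C4 and C2 come at the transition state? The formed bond comes to a C4-C2 distance of 1.58 Å at the path's product end. The saddle point shows C4-C2 measuring 2.05 Å at the saddle. The forecast of 1.95 Å for C4-C2 ended up 0.10 Å too short.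

What of the other bonds? GFN2-xTB gave the bond orders, of Wiberg's kind. The saddle point has a C4-C2 bond order of 0.41 at the transition state, with a C5-C2 bond order of 1.32 and an N3-C5 bond order of 1.38. The two carbon-oxygen bonds come in at a C4-O10 bond order of 1.41 and an O9-C6 bond order of 1.25. The bonds to the proton carry an O10-H9 bond order of 0.26 and an H9-O9 bond order of 0.57.

Finally, where does H9 stand? The reactant has an H9-O9 length of 0.98 Å at the path's reactant end, and the product has an O10-H9 length of 0.99 Å at the path's end. H9-O9 at the saddle point, 1.09 Å, is shorter than O10-H9, 1.36 Å. The blind guess of 1.20 Å for H9-O9 at the transition state was 0.11 Å too long. The potential imitates ωB97M-V/def2-TZVPD. One shift fitted to DFT on related steps lowered the energy of the saddle point by three tenths of a kcal/mol. The electronic energies contain no zero-point energy, and a hydrogen moves in this step.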